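Which bonds have to be made and broken in `CC(=O)/[CH:3]=[N+:9](/C)[O-:6].COC[C:1]#[N:2]>>COC[C:1]1=[N:2][C@@H:3](C(C)=O)[N:9](C)[O:6]1`, and which groups stand at the atoms that react?

As drawn, from left to right, this step is a 1,3-dipolar cycloaddition of a nitrone to a cyano group.

Two bonds have to be made, C3-N2 and O6-C1, and each joins an atom of one molecule to an atom of the other: N2 of the cyano group goes to C3 of the nitrone, and O6 of the nitrone goes to C1 of the cyano group. No bond is broken outright as drawn. C3-N9 drops to a single bond, and N2-C1, a triple bond on the left side, stands as a double bond on the right side.

The left side holds two molecules. The nitrone carries a formal positive charge on N9 and a formal negative charge on O6. The second molecule is methoxyacetonitrile. The right side holds one molecule, a five-membered ring of C1, N2, C3, N9 and O6, with no formal charge on any atom. An acetyl group stands at C3, a methyl group at N9 and a methoxymethyl group at C1. The product is drawn with one configuration at C3.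

Throughout this class two molecules become one; both reaction energies are taken between the separate, relaxed molecules of the two sides, the reactant side's energy being taken off the product side's; everything here is at B3LYP-D3(BJ)/def2-SVP in the gas phase, the geometries and harmonic frequencies too. This step has an electronic reaction energy of -23.0 kcal/mol; with zero-point energy it stands at -20.0 kcal/mol: a correction of +3.0 kcal/mol. Every vibration keeps some energy even at absolute zero, its zero-point energy; one molecule made from two has more vibrations than the two had together. Whatever the class, over 22,029 computed steps in which two molecules become one, the largest with 28 non-hydrogen atoms, the median correction is +4.5 kcal/mol, four in five from +3.4 kcal/mol to +5.6 kcal/mol; where no class is known, add 4.5 kcal/mol to the electronic reaction energy and keep a margin of 1.1 kcal/mol. That margin comes from the classes counted, most of them cycloadditions, and holds less often outside them. For the 67 steps counted in this class alone the correction has a median of +3.6 kcal/mol and spans +3.3 kcal/mol to +3.8 kcal/mol in four cases of five; this step lies under that range. The class's rule gives a further step's reaction energy with zero-point energy as its electronic reaction energy plus 3.6 kcal/mol, give or take 0.3 kcal/mol, that range's farthest reach from its median; such a margin covers the correction alone and says nothing of how accurate either reaction energy is. For this step the coarser estimate is -18.5 kcal/mol, the computed value -20.0 kcal/mol: 1.5 kcal/mol away, outside the coarser rule's margin of 1.1 kcal/mol. By the class's rule the estimate is -23.0 kcal/mol plus 3.6 kcal/mol, or -19.4 kcal/mol: a gap of 0.6 kcal/mol to the computed -20.0 kcal/mol, outside that rule's margin of 0.3 kcal/mol; of the two the class's rule lands nearer.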